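The step as drawn is `CC/[C:6](=[N:4]\C)[O:9][c:8]1ccccc1>>CC[C:6]([N:4](C)[c:8]1ccccc1)=[O:9]`. On the left, C6 carries an ethyl group and stands double-bonded to N4, and N4 carries a methyl group. O9 links C6 to C8, the ring carbon of a phenyl group with no further substituent. On the right, that same ring carbon sits on N4, which now bears the methyl group, the phenyl group and C6, while O9 is left on C6 alone. C8-N4 forms and C8-O9 breaks. O9-C6 rises to a double bond, and C6-N4 drops to a single bond.

As drawn, from left to right, this step is a Chapman rearrangement.

From the structures one would expect an intramolecular nucleophilic attack on the arene. The forecaster pictured the lone pair of N4 attacking C8, with negative charge building up in the ring. The carbon-oxygen bond would then let go as O9 took over the double bond to C6. The forecaster reasoned that nothing on the phenyl ring would stabilize that charge, and it argued that the tight arrangement of C6, N4, C8 and O9 would add to the cost of the barrier. The forecaster reasoned that attack would precede departure, so C8-N4 should change before C8-O9. It expected a path in two stages through a single transition state. The forecaster argued that the pull toward the amide would shift the transition state slightly to the reactant side, but it reasoned that the reorganization at C8 would keep it near the middle, so the transition state should be central.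

Throughout, energies are given in electronic energy at B3LYP-D3(BJ)/def2-SVP in the gas phase, unless something else is named, and a barrier is counted from the minimum at the reactant end of the path. Bond orders are Wiberg bond orders in the IAO basis and charges are IAO charges.

Where does the transition state lie? The transition state comes at 44% of the stretch of the path in which the bonds change. The blind forecast that the transition state would be central holds: judged by how far the bond changes have come at the transition state, 46% on average (under 40% early, over 60% late), the transition state is central; the per cent of the stretch says where it lies on the way, which is another measure.

How high is the barrier? The calculation gives a 40.9 kcal/mol barrier in electronic energy above the minimum at the reactant end of the path at ωB97M-V/def2-TZVP//B3LYP-D3(BJ)/def2-SVP in the gas phase. Beside it stands a 40.5 kcal/mol barrier in electronic energy above the minimum at the reactant end of the path at B3LYP-D3(BJ)/def2-SVP in the gas phase. The blind forecast of 40.0 kcal/mol for the barrier in electronic energy above the minimum at the reactant end of the path at B3LYP-D3(BJ)/def2-SVP in the gas phase lies 0.5 kcal/mol under the calculated value and counts as a hit.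

Do C8-N4 and C8-O9 change together or one after the other? C8-N4 reaches half of its change at 44% of the stretch of the path in which the bonds change, and C8-O9 reaches half of its change at 48% of that stretch. The blind forecast that C8-N4 would change before C8-O9 along the path stays open: the calculation does not settle it.

As for the shape of the path, the forecast that the path would run in two stages does not hold: the path has a single stage.

For the two bonds at C8, at 50% of the stretch of the path in which the bonds change the electronic energy at B3LYP-D3(BJ)/def2-SVP in the gas phase is 39.4 kcal/mol above the minimum at the reactant end of the path, with C8-N4 at 1.78 Å (bond order 0.61), C8-O9 at 1.77 Å (0.47). At C8 once more, at 96% of that stretch the energy is -0.4 kcal/mol, with C8-N4 at 1.48 Å (bond order 0.95), C8-O9 at 2.27 Å (0.03).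

The point at 96% of that stretch is not the path's end: its energy stands 19.2 kcal/mol above the minimum at the product end of the path. The step has a -19.6 kcal/mol reaction energy in electronic energy between the minima at the two ends of the path at B3LYP-D3(BJ)/def2-SVP in the gas phase.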